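A: Start with the drawn amide `C[N:6]([C:8](=[O:7])C(F)F)[Si:9](C)(C)C`. Nitrogen N6 carries a methyl group and a trimethylsilyl group, and it is bonded to the carbonyl carbon C8, which also carries O7.

B: And the other partner?

A: `COC[C:8](=[O:7])[N:6](C)[Si:9](C)(C)C` has the same atoms around N6 and C8. Only the group on C8 differs: difluoromethyl in the one, methoxymethyl in the other.

B: What moves?

A: Silicon. Si9-O7 forms and Si9-N6 breaks, while N6-C8 rises to a double bond and C8-O7 drops to a single bond.

B: So the varied group stands directly on C8, an atom bonded to both N6 and O7. What would one expect from that?

A: The forecaster reasoned that the group would act through induction on the amide. It expected the two fluorines to make O7 a poorer donor toward silicon, and it expected them to make N6 a poorer anchor as well. The forecaster argued that an electron-poor framework should accept charge from the silicon at the transition state. The methoxymethyl group was thought to be only mildly withdrawing, and the forecaster thought its ether oxygen would be awkward to bring to silicon. The forecaster concluded that the difluoromethyl member would have the lower barrier and that the gap would come from two fluorines set against one ether oxygen. Barriers are counted from the reactant at its lowest located minimum; unless something else is named they are given in electronic energy, in the gas phase, at ωB97M-V/def2-TZVP//B3LYP-D3(BJ)/def2-SVP. The blind forecast that the difluoromethyl member would have the lower barrier does not hold: the barrier in electronic energy above the reactant at its lowest located minimum at ωB97M-V/def2-TZVP//B3LYP-D3(BJ)/def2-SVP in the gas phase for the methoxymethyl member, 15.9 kcal/mol, is lower than that for the difluoromethyl member, 18.6 kcal/mol. On the size of the gap, the blind forecast of 2.5 kcal/mol for the gap by which the difluoromethyl member would lie below the other, both barriers taken in electronic energy above the reactant at its lowest located minimum at ωB97M-V/def2-TZVP//B3LYP-D3(BJ)/def2-SVP in the gas phase, came out 5.2 kcal/mol too large.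

B: Put as one difference, what does the change do to the barrier?

A: The barrier in electronic energy above the reactant at its lowest located minimum at ωB97M-V/def2-TZVP//B3LYP-D3(BJ)/def2-SVP in the gas phase of the methoxymethyl member lies 2.7 kcal/mol below that of the difluoromethyl member.

B: Now the transition states. How are charges to be read, and where do the structures sit on the path?

A: The charges are IAO charges and the bond orders are of Wiberg's kind, in the IAO basis, at B3LYP-D3(BJ)/def2-SVP. The transition state is central in both members.

B: Begin with the bond to the oxygen on C8. How long is Si9-O7?

A: The optimised structures have Si9-O7 measuring 2.02 Å at the transition state of the difluoromethyl member, beside Si9-O7 measuring 1.99 Å at the transition state of the methoxymethyl member.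

B: And Si9-N6, the bond that breaks, with the charges on the atoms around it?

A: The two members are about the same in the Si9-N6 distance, the charge on Si9, the charge on N6 and the charge on O7, all at the transition state.

B: Where does the step end?

A: The reaction energy in electronic energy between the separate, relaxed molecules of the two sides at ωB97M-V/def2-TZVP//B3LYP-D3(BJ)/def2-SVP in the gas phase for the difluoromethyl member, 2.7 kcal/mol, and that for the methoxymethyl member, 2.4 kcal/mol, are about the same.

B: And the barriers at the geometry's own level?

A: The barrier in electronic energy above the reactant at its lowest located minimum at B3LYP-D3(BJ)/def2-SVP in the gas phase for the methoxymethyl member, 17.9 kcal/mol, is lower than that for the difluoromethyl member, 20.5 kcal/mol.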